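In the drawn structures each reacting end has a cyanomethyl group close by. Partner A is `N#CC[N:8]=[N+:6]=[N-:5]`, which bears N5, N6 and N8, and partner B is `[CH2:4]=[CH:3]CC#N`, which bears C3 and C4. N8 carries a cyanomethyl group, N6 is the central atom of the azide, and N5 is its free end. On the alkene, C3 carries a cyanomethyl group and C4 is an unsubstituted methylene end.

Which bonds have to change? N8-C4 forms and N5-C3 forms, so a triazoline ring closes, as the product `N#CC[C@H:3]1[CH2:4][N:8](CC#N)[N:6]=[N:5]1` shows. C4-C3 drops to a single bond, and so does N8-N6. Nothing is drawn as breaking.

What would one expect from the structures alone? The forecaster reasoned that the cyanomethyl group on N8 weakens the azide as a dipole. It reasoned that the cyano group of the alkene is insulated from the double bond by a saturated carbon, so that the alkene should behave like a plain terminal one. With no push-pull pairing the forecaster expected a wide frontier-orbital gap, and it expected the cost of bringing two molecules together to come on top. For the geometry, the forecaster thought that the exposed terminal carbon C4 should be the easier site to reach, so that N8-C4 would be the tighter and further advanced contact. The forecaster expected N5-C3, at the substituted carbon, to trail it.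

How long are the two new contacts at the saddle point, where the reacting atoms form a ring of five? In the optimised structure, N5-C3 at the transition state, 2.16 Å, is longer than N8-C4, 2.11 Å. For the contact at the methylene end, the blind forecast of 2.12 Å for N8-C4 at the transition state is 0.01 Å longer than the calculated value and counts as a hit. The forecast of 2.25 Å for N5-C3 is 0.09 Å longer than the calculated value and counts as a hit.

How far has each bond come? Here charges are IAO charges and bond orders are Wiberg bond orders in the IAO basis, at B3LYP-D3(BJ)/def2-SVP. By that measure N8-C4 has made 37% of its change in bond order at the transition state, and N5-C3 has made 36% of its change in bond order. Followed from one end to the other, along the path N8-C4 and N5-C3 change together. On the question of which bond is further on, the blind forecast that N8-C4 would be further along than N5-C3 at the transition state does not hold: N8-C4 and N5-C3 are about equally far along at the transition state.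

Which partner gives electrons? At the saddle point partner B has given up 0.04 e of charge at the transition state.

How high is the climb, and where does the step end? A word on conventions is needed: energies are given in free energy (harmonic, 1 M) at ωB97M-V/def2-TZVP//B3LYP-D3(BJ)/def2-SVP in the gas phase, unless something else is named, and a barrier is counted from the separated molecules. The calculation finds a 29.5 kcal/mol barrier in free energy (harmonic, 1 M) above the separated molecules at ωB97M-V/def2-TZVP//B3LYP-D3(BJ)/def2-SVP in the gas phase. The ring closure ends with a reaction energy of -18.5 kcal/mol in free energy (harmonic, 1 M) between the separate, relaxed molecules of the two sides at ωB97M-V/def2-TZVP//B3LYP-D3(BJ)/def2-SVP in the gas phase. Regarding the height, the blind forecast of 33.0 kcal/mol for the barrier in free energy (harmonic, 1 M) above the separated molecules at ωB97M-V/def2-TZVP//B3LYP-D3(BJ)/def2-SVP in the gas phase lies 3.5 kcal/mol over the calculated value.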